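In the reaction `Fc1cccc([C:9]#[N+:1][O-:8])c1.C/[CH:7]=[CH:3]/C=O>>C[C@H:7]1[O:8][N:1]=[C:9](c2cccc(F)c2)[C@@H:3]1C=O`, the groups on and next to the reacting atoms can be read directly from the drawing. C9 of `[O-:8][N+:1]#[C:9]c1cccc(F)c1` carries an aryl ring, a phenyl ring with a fluorine at the position meta to C9. C9 is triply bonded to N1, which bears a formal positive charge, and N1 is bonded to O8, which bears a formal negative charge. The partner `C/[CH:7]=[CH:3]/C=O` is an aldehyde whose carbon-carbon double bond joins C3 and C7. C3 carries the formyl group and one hydrogen; C7 carries a methyl group and one hydrogen, and the formyl and methyl groups stand trans across that double bond. As drawn, from left to right, this step is a 1,3-dipolar cycloaddition of a nitrile oxide to an alkene. Two bonds form in this step. C9-C3 is a new carbon-carbon bond, joining the carbon with the aryl ring to the carbon with the formyl group. O8-C7 is a new carbon-oxygen bond, joining the oxygen to the carbon with the methyl group. C3-C7 drops to a single bond, and C9-N1 drops from a triple to a double bond. The bonds of the formyl group and of the aryl ring are absent from the list of changes, and the drawn product carries no formal charges. What is new in `C[C@H:7]1[O:8][N:1]=[C:9](c2cccc(F)c2)[C@@H:3]1C=O` is a ring of five atoms, with the aryl ring on C9, the formyl group on C3 and the methyl group on C7. C3 and C7 are drawn as stereocentres. On geometries from B3LYP-D3(BJ)/def2-SVP throughout: electronic energies in the gas phase, with barriers from the separated molecules. -3.2 kcal/mol: by so much this step's barrier moves from M06-2X/def2-TZVP, 13.7 kcal/mol, to ωB97M-V/def2-TZVP, 10.5 kcal/mol. Over 1,455 steps of the class, computed alike, that change has a median of -3.1 kcal/mol; its middle eight tenths run from -3.7 kcal/mol to -2.2 kcal/mol: this step lies inside that span. Add the class's median to a barrier at M06-2X/def2-TZVP: in eight of ten or more of these steps the sum lay within 0.9 kcal/mol of the barrier at ωB97M-V/def2-TZVP; on a next step of the class allow for as much. This step's own sum, 10.6 kcal/mol, misses its barrier at ωB97M-V/def2-TZVP by 0.1 kcal/mol: within the allowance; without the median added the miss is 3.2 kcal/mol; this step is one of the 1,455 steps counted.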